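`COC(=O)[C:3](C#N)=[N+:5]=[N-:2].CO[C:7]#[C:6]C`

The bonds of this case change within a ring of five atoms: C3, N5 and N2 of the diazo compound, C6 and C7 of the alkyne. The diazo partner is `COC(=O)[C:3](C#N)=[N+:5]=[N-:2]`. Its carbon C3 bears a methyl ester group and a cyano group, N5 carries the formal positive charge and the terminal N2 the formal negative one. The alkyne partner is `CO[C:7]#[C:6]C`, in which C7 bears a methoxy group and C6 a methyl group. The product, `COC(=O)[C@:3]1(C#N)[N:5]=[N:2][C:6](C)=[C:7]1OC`, is a five-membered ring holding two adjacent nitrogen atoms.

Reading the drawn structures against each other gives the list of changes. C3-C7 forms, and N2-C6 forms. C3-N5 drops to a single bond. The triple bond C7-C6 is drawn as a double bond in the product. C3 ends with four different neighbours: the ester carbon, the cyano carbon, N5 and C7.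

Three questions are open. How high does the energy stand where the two new contacts are still long? Where on the path does the transition state lie? And what lengths and bond orders do the two new bonds show once the energy has passed below its starting value?

Two conventions must be fixed for what comes next. For the energies, energies are given in electronic energy at B3LYP-D3(BJ)/def2-SVP in the gas phase, unless something else is named, and a barrier is counted from the complex of the two partners. For the electronic descriptors, the bond orders are of Wiberg's kind, in the IAO basis and the charges are IAO charges.

The walk begins at the reactant end, and the things to look at there are the two distances across the open side of the ring. In the calculation, 3% into the stretch of the path in which the bonds change, the electronic energy at B3LYP-D3(BJ)/def2-SVP in the gas phase stands at 18.3 kcal/mol above the complex of the two partners; C3-C7 is 2.55 Å long (bond order 0.06), N2-C6 is 2.51 Å long (0.06).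

The next matter is the location of the saddle point. The computed path shows that the transition state comes at 31% of the stretch of the path in which the bonds change. As a classification, judged by how far the bond changes have come, the transition state is early. On the form of the profile, the path has a single stage.

With the saddle point located, its height can be asked for. The path's own level yields a 25.8 kcal/mol barrier in electronic energy above the complex of the two partners at B3LYP-D3(BJ)/def2-SVP in the gas phase. A single-point evaluation on the same geometry returns a 28.0 kcal/mol barrier in electronic energy above the complex of the two partners at ωB97M-V/def2-TZVP//B3LYP-D3(BJ)/def2-SVP in the gas phase.

What the calculation offers on the progress of each new bond is the place where it reaches its midpoint of change. For the carbon-carbon contact, C3-C7 is half changed at 48% of the stretch of the path in which the bonds change. For the nitrogen-carbon contact, N2-C6 is half changed at 51% of that stretch.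

Beyond these midpoints the interest turns to the product side, again to the same two distances and their bond orders, now with the ring closing. At this stage, 76% into the stretch of the path in which the bonds change, the electronic energy at B3LYP-D3(BJ)/def2-SVP in the gas phase stands at 4.5 kcal/mol below the complex of the two partners; C3-C7 is 1.76 Å long (bond order 0.80), N2-C6 is 1.75 Å long (0.83).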